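Look at the drawing and at what sits on or next to the reacting atoms: `[H]/N=[C:6](\[NH2:8])[CH:2](O)[C:3](C)=[CH2:7]>>C[C:3]([CH3:7])=[CH:2]O.N=[C:6]=[NH:8]`. This step is classed by the bonds that change in it: a carbon-hydrogen bond forms, a carbon-carbon bond breaks, a hydrogen-nitrogen bond breaks, a carbon-carbon single bond becomes a double bond, a carbon-nitrogen single bond becomes a double bond and a carbon-carbon double bond becomes a single bond; the other members are steps that start from one molecule, taken from two public data sets and computed anew, that share this pattern. In the steps of one class the same bonds change and the same ones share an atom; the members have at most 10 non-hydrogen atoms.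

What do you see at C6? It is an amidine carbon: it carries N8, an amino nitrogen with H8 as one of its two hydrogens, and a second nitrogen joined by a double bond. Next to it stands C2, with a hydroxyl group and one hydrogen. And beside C2? There you have C3, which carries a methyl group and is double-bonded to the terminal methylene carbon C7. Which bonds must change? H8 has to pass from nitrogen to carbon: N8-H8 breaks and C7-H8 forms. C2-C6 breaks as well, and the one molecule becomes two. C6-N8 rises to a double bond, C2-C3 rises to a double bond, and C3-C7 drops to a single bond. At the saddle point the reacting atoms form a ring of six atoms: H8, N8, C6, C2, C3 and C7. What comes out? You get an enol, with C7 now a second methyl group on C3, and a carbodiimide, with C6 double-bonded to both nitrogens.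

Electronic energies in the gas phase, barriers from the minimum at the reactant end of the path; both levels on geometries from B3LYP-D3(BJ)/def2-SVP. This step's barrier is 57.3 kcal/mol at M06-2X/def2-TZVP and 56.1 kcal/mol at ωB97M-V/def2-TZVP: it moves by -1.2 kcal/mol. Of its class 62 steps are computed alike: for them that move has a median of +1.4 kcal/mol, and eight of ten lie between -0.2 kcal/mol and +2.1 kcal/mol: this step lies under the lower end of that span. A median move of +1.4 kcal/mol against an allowance of 1.6 kcal/mol: on a next step of this class computed alike the median settles little; the barrier at M06-2X/def2-TZVP with the median added came within that allowance of the barrier at ωB97M-V/def2-TZVP in eight of ten or more of these steps. This step's own two misses: 1.2 kcal/mol with nothing added, 2.6 kcal/mol with the median added (58.7 kcal/mol against 56.1 kcal/mol); the second is outside the allowance; for this one step adding the median widens the miss. The 62 steps counted include this step.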